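The reaction `C[CH:3](C)[C@@:6](C)(N)[CH:2]=O>>C[C:3](C)=[C:6](C)N.O=[CH2:2]` requires one bond to be made and two to be broken: C2-H3 forms, C3-H3 breaks, C6-C2 breaks. In addition, C6-C3 rises to a double bond. In the reactant, `C[CH:3](C)[C@@:6](C)(N)[CH:2]=O`, C6 carries a methyl group, an amino group, the formyl carbon C2 and the carbon C3, and C3 bears two methyl groups and the hydrogen H3. C2 and C3 are both bonded to C6 and not to each other, so H3 has to pass between two atoms that share no bond in the reactant. C2 carries one hydrogen in the reactant and two in `[CH2:2]=O`, one of them H3. The double bond between C2 and the oxygen is drawn on both sides of the arrow. The remaining skeleton is `C[C:3](C)=[C:6](C)N`, in which C6 has three neighbours in place of four. The amino group and the methyl group on C6 are drawn on both sides too, as are the two methyl groups on C3. At the transition state the reacting atoms C2, H3, C3 and C6 form a ring of four atoms.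

Several things are open. Where along the path does the transition state lie? How high is the barrier? Do the bonds change together or one after the other?

By bond order is meant the Wiberg bond order in the IAO basis. Barriers are counted from the minimum at the reactant end of the path; unless something else is named they are given in electronic energy, in the gas phase, at B3LYP-D3(BJ)/def2-SVP. The path is now followed from its reactant end. The atoms to watch are H3, with its distances to C3 and C2, and the pair C6 and C2. In the calculation, 3% into the stretch of the path in which the bonds change, the electronic energy at B3LYP-D3(BJ)/def2-SVP in the gas phase stands at 23.4 kcal/mol above the minimum at the reactant end of the path; C2-H3 is 1.81 Å long (bond order 0.06), C3-H3 is 1.11 Å long (0.85), C6-C2 is 1.53 Å long (0.93).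

The next place to locate is the saddle point itself. The transition state lies at 45% of the stretch of the path in which the bonds change, and judged by how far the bond changes have come, the transition state is central. At that saddle point the same three distances are the ones to read. 45% into the stretch of the path in which the bonds change, the electronic energy at B3LYP-D3(BJ)/def2-SVP in the gas phase stands at 63.7 kcal/mol above the minimum at the reactant end of the path; C2-H3 is 1.23 Å long (bond order 0.65), C3-H3 is 1.69 Å long (0.21), C6-C2 is 1.69 Å long (0.70). How do the two bonds of H3 stand there against C6-C2? At the transition state, C2-H3 is further along than C6-C2, and C3-H3 is further along than C6-C2 at the transition state. The climb comes out as a 63.7 kcal/mol barrier in electronic energy above the minimum at the reactant end of the path at B3LYP-D3(BJ)/def2-SVP in the gas phase. Beside it stands a 67.1 kcal/mol barrier in electronic energy above the minimum at the reactant end of the path at ωB97M-V/def2-TZVP//B3LYP-D3(BJ)/def2-SVP in the gas phase.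

That leaves the sequence of the bond changes. Along the path the bonds change in one stage. Each of the two bonds of H3 can be set against C6-C2. Along the path C2-H3 changes before C6-C2, and along the path C3-H3 changes before C6-C2. Each bond also has its own place on the path. C2-H3 reaches half of its change at 36% of the stretch of the path in which the bonds change, and C3-H3 reaches half of its change at 34% of that stretch. For the link between C6 and the formyl carbon, C6-C2 reaches half of its change at 61% of that stretch.

Beyond the saddle point, attention goes to H3 on C2 and to the distance between C6 and C2. 74% into the stretch of the path in which the bonds change, the electronic energy at B3LYP-D3(BJ)/def2-SVP in the gas phase stands at 48.1 kcal/mol above the minimum at the reactant end of the path; C2-H3 is 1.12 Å long (bond order 0.88), C3-H3 is 2.11 Å long (0.01), C6-C2 is 1.94 Å long (0.34). The point at 74% of that stretch is not the path's end: its energy stands 30.0 kcal/mol above the minimum at the product end of the path. For the step as a whole the calculation gives a reaction energy of 18.1 kcal/mol in electronic energy between the minima at the two ends of the path at B3LYP-D3(BJ)/def2-SVP in the gas phase.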